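`CO[c:4]1o[cH:3][cH:2][cH:7]1.FC(F)[CH:5]=[O:6]`

The single change between the two reactions stands on C5: the aldehyde `FC(F)[CH:5]=[O:6]` carries a difluoromethyl group there, the aldehyde `Clc1ccccc1[CH:5]=[O:6]` a 2-chlorophenyl group. Both meet the same ring, `CO[c:4]1o[cH:3][cH:2][cH:7]1`, and the difluoromethyl member runs as `CO[c:4]1o[cH:3][cH:2][cH:7]1.FC(F)[CH:5]=[O:6]>>CO[C@:4]12O[C@H:3]([CH:2]=[CH:7]1)[C@@H:5](C(F)F)[O:6]2`. The labels are the same in the 2-chlorophenyl member. Two bonds form in this step, C3-C5 and C4-O6. C3-C2, C7-C4 and C5-O6 drop to single bonds, and C2-C7 rises to a double bond. The ring oxygen stays between C3 and C4, and the methoxy group stays on C4. C5 is one of the atoms that gain a new bond. The varied group thus stands directly on a reacting carbon.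

What does exchanging this group do to the barrier? How far has each new bond come at the transition state, and how does the step end? What follows is electronic energy at ωB97M-V/def2-TZVP on geometries from B3LYP-D3(BJ)/def2-SVP in the gas phase, with each barrier counted from the separated molecules, wherever nothing else is named. The members are compared by their exo transition states, and the endo ones are left out. In the calculation, going from the 2-chlorophenyl member to the difluoromethyl member lowers the barrier in electronic energy above the separated molecules at ωB97M-V/def2-TZVP//B3LYP-D3(BJ)/def2-SVP in the gas phase by 5.6 kcal/mol, from 13.5 kcal/mol to 7.9 kcal/mol.

Now the two transition states, one beside the other. By bond order is meant the Wiberg bond order in the IAO basis, by charge the IAO charge, at B3LYP-D3(BJ)/def2-SVP. The bond to ask about at the outset is C3-C5, which joins the carbon bearing the varied group to the ring. Which of the two new bonds has come further in each member? At the transition state of the difluoromethyl member, C4-O6 is less advanced than C3-C5, and at the transition state of the 2-chlorophenyl member, C4-O6 is less advanced than C3-C5. For C3-C5 itself and for the four atoms of the new bonds, the two structures can be set side by side: the two members are about the same in the share of its change in bond order that C3-C5 has made, the charge on C3, the charge on C4, the charge on C5 and the charge on O6, all at the transition state. That leaves C4-O6, the bond from the carbonyl oxygen to the ring carbon bearing the methoxy group. In the computed structures, the share of its change in bond order that C4-O6 has made at the transition state of the 2-chlorophenyl member, 33%, is larger than that at the transition state of the difluoromethyl member, 24%. Where on the path do these saddle points stand? The transition state is central in both members.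

How does the step end? The closed product is `CO[C@@]12C=C[C@@H](O1)[C@@H](C(F)F)O2` for the difluoromethyl member and `CO[C@]12C=C[C@H](O1)[C@H](c1ccccc1Cl)O2` for the 2-chlorophenyl member. For these two, the reaction energy in electronic energy between the separate, relaxed molecules of the two sides at ωB97M-V/def2-TZVP//B3LYP-D3(BJ)/def2-SVP in the gas phase for the difluoromethyl member, -13.1 kcal/mol, is lower than that for the 2-chlorophenyl member, -6.3 kcal/mol. A final look goes to the barriers from the method that supplied the geometries: the barrier in electronic energy above the separated molecules at B3LYP-D3(BJ)/def2-SVP in the gas phase for the difluoromethyl member, 4.8 kcal/mol, is lower than that for the 2-chlorophenyl member, 12.9 kcal/mol.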